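All four paths start from the same two molecules. I write them down with their labels: the dipole `CC/[CH:9]=[N+:5](/C)[O-:8]` and the alkene `CS(=O)(=O)/[CH:1]=[CH:2]/C`. In the dipole, C9 carries an ethyl group and is double bonded to N5. N5 carries a methyl group and O8, with a positive formal charge on N5 and a negative one on O8. In the alkene, C1 carries the methylsulfonyl group and C2 carries a methyl group. Whatever the path, C9, N5 and O8 of the dipole meet the two alkene carbons. Two bonds form, one at C9 and one at O8. A ring of five atoms closes. C9-N5 drops to a single bond, and C1-C2 drops to a single bond. That much is common ground.

Now the fork. I see two ways to pair the ends. In one, C9-C2 and O8-C1 form, and the methylsulfonyl-bearing carbon ends up at oxygen: `CC/[CH:9]=[N+:5](/C)[O-:8].CS(=O)(=O)/[CH:1]=[CH:2]/C>>CC[C@@H:9]1[N:5](C)[O:8][C@@H:1](S(C)(=O)=O)[C@@H:2]1C`. In the other, C9-C1 and O8-C2 form, and that carbon ends up at carbon: `CC/[CH:9]=[N+:5](/C)[O-:8].CS(=O)(=O)/[CH:1]=[CH:2]/C>>CC[C@H:9]1[N:5](C)[O:8][C@@H:2](C)[C@@H:1]1S(C)(=O)=O`. Each pairing goes by two names, endo and exo, with methylsulfonyl as the reference group. The pairing at oxygen ends in `CC[C@H]1[C@@H](C)[C@H](S(C)(=O)=O)ON1C` on the endo path and `CC[C@@H]1[C@@H](C)[C@H](S(C)(=O)=O)ON1C` on the exo path. The pairing at carbon ends in `CC[C@@H]1[C@@H](S(C)(=O)=O)[C@H](C)ON1C` on the endo path and `CC[C@H]1[C@@H](S(C)(=O)=O)[C@H](C)ON1C` on the exo path.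

What is open? How far has each new bond come at its transition state? How high is each barrier? Within a pairing, do endo and exo have different barriers?

I start with the bonds. Bond orders are Wiberg bond orders in the IAO basis and charges are IAO charges, at B3LYP-D3(BJ)/def2-SVP. I take the pairing at oxygen now. C9-C2 has covered 47% of the way to its product bond order at the transition state of the endo methylsulfonyl-bearing carbon at oxygen path, and O8-C1 has covered 35% of the way to its product bond order. C9-C2 has covered 47% of the way to its product bond order at the transition state of the exo methylsulfonyl-bearing carbon at oxygen path, and O8-C1 has covered 35% of the way to its product bond order. Now the pairing at carbon. C9-C1 has covered 38% of the way to its product bond order at the transition state of the endo methylsulfonyl-bearing carbon at carbon path, and O8-C2 has covered 45% of the way to its product bond order. C9-C1 has covered 36% of the way to its product bond order at the transition state of the exo methylsulfonyl-bearing carbon at carbon path, and O8-C2 has covered 46% of the way to its product bond order. The transition state is central in all four paths.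

Now I need the heights. What follows is electronic energy at ωB97M-V/def2-TZVP on geometries from B3LYP-D3(BJ)/def2-SVP in the gas phase, with each barrier counted from the separated molecules, wherever nothing else is named. I begin with the pairing at oxygen. The calculation gives a barrier on the endo methylsulfonyl-bearing carbon at oxygen path of 12.9 kcal/mol in electronic energy above the separated molecules at ωB97M-V/def2-TZVP//B3LYP-D3(BJ)/def2-SVP in the gas phase. Its exo partner shows a barrier on the exo methylsulfonyl-bearing carbon at oxygen path of 11.9 kcal/mol in electronic energy above the separated molecules at ωB97M-V/def2-TZVP//B3LYP-D3(BJ)/def2-SVP in the gas phase. Turning to the pairing at carbon, I write down a barrier on the endo methylsulfonyl-bearing carbon at carbon path of 4.5 kcal/mol in electronic energy above the separated molecules at ωB97M-V/def2-TZVP//B3LYP-D3(BJ)/def2-SVP in the gas phase. The exo partner there comes to a barrier on the exo methylsulfonyl-bearing carbon at carbon path of 10.1 kcal/mol in electronic energy above the separated molecules at ωB97M-V/def2-TZVP//B3LYP-D3(BJ)/def2-SVP in the gas phase.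

That is all four barriers. Which of them is the lowest? The lowest barrier in electronic energy above the separated molecules at ωB97M-V/def2-TZVP//B3LYP-D3(BJ)/def2-SVP in the gas phase in the series is 4.5 kcal/mol, on the endo methylsulfonyl-bearing carbon at carbon path. Within the pairing at carbon, what stands between endo and exo? The endo methylsulfonyl-bearing carbon at carbon path is favoured over the exo methylsulfonyl-bearing carbon at carbon path, of the paths computed. How big is that gap? From the exo methylsulfonyl-bearing carbon at carbon path to the endo methylsulfonyl-bearing carbon at carbon path the barrier in electronic energy above the separated molecules at ωB97M-V/def2-TZVP//B3LYP-D3(BJ)/def2-SVP in the gas phase goes down by 5.6 kcal/mol, from 10.1 kcal/mol to 4.5 kcal/mol. And the two exo paths side by side? The barrier in electronic energy above the separated molecules at ωB97M-V/def2-TZVP//B3LYP-D3(BJ)/def2-SVP in the gas phase on the exo methylsulfonyl-bearing carbon at carbon path, 10.1 kcal/mol, is lower than that on the exo methylsulfonyl-bearing carbon at oxygen path, 11.9 kcal/mol. Across the four I note a range of 8.4 kcal/mol between the lowest and the highest value of the barrier in electronic energy above the separated molecules at ωB97M-V/def2-TZVP//B3LYP-D3(BJ)/def2-SVP in the gas phase in the series.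

Next I look at the alkene carbons. What charge does each one carry at its transition state? The calculation has -0.33 e on C1 at the transition state of the endo methylsulfonyl-bearing carbon at oxygen path and -0.15 e on C2. For the exo partner I note -0.33 e on C1 at the transition state of the exo methylsulfonyl-bearing carbon at oxygen path and -0.15 e on C2. In the pairing at carbon I find -0.46 e on C1 at the transition state of the endo methylsulfonyl-bearing carbon at carbon path and -0.03 e on C2. Its exo partner carries -0.48 e on C1 at the transition state of the exo methylsulfonyl-bearing carbon at carbon path and -0.02 e on C2.

Now the products. In rising order of the reaction energy in electronic energy between the separate, relaxed molecules of the two sides at ωB97M-V/def2-TZVP//B3LYP-D3(BJ)/def2-SVP in the gas phase: the endo methylsulfonyl-bearing carbon at carbon path, -36.1 kcal/mol; the endo methylsulfonyl-bearing carbon at oxygen path, -33.7 kcal/mol, and the exo methylsulfonyl-bearing carbon at oxygen path, -32.9 kcal/mol, about the same; the exo methylsulfonyl-bearing carbon at carbon path, -31.5 kcal/mol. Does the reaction energy go along with the barrier here? Among the four paths, in three of the five pairs that differ in both, the lower barrier in electronic energy above the separated molecules at ωB97M-V/def2-TZVP//B3LYP-D3(BJ)/def2-SVP in the gas phase goes with the lower reaction energy between the separate, relaxed molecules of the two sides, in the other two with the higher: the two do not go one way together.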